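Start with the drawing and with what sits on the reacting atoms: `O=C1CC[N+:9](=[CH2:2])[N-:3]1.COC[C:4](C)=[CH2:5]>>COC[C@@:4]1(C)[N:3]2C(=O)CC[N:9]2[CH2:2][CH2:5]1`. The left partner is a five-membered ring that holds a carbonyl group and two nitrogen atoms. N3 carries the negative charge and stands next to the carbonyl carbon. N9 carries the positive charge and holds C2, a methylene end, by a double bond. On the alkene, C4 bears a methyl group and a methoxymethyl group, while C5 is a methylene end with two hydrogens and nothing else.

As drawn, from left to right, this step is a 1,3-dipolar cycloaddition of an azomethine imine to an alkene.

Now read the product and you see which ends meet. C2-C5 forms, and N3-C4 forms. C2-N9 drops to a single bond, and C5-C4 drops to a single bond as well. The product holds two five-membered rings that share both nitrogen atoms. In the product, C4 holds four different groups: the methyl group, the methoxymethyl group, N3 and C5. The path you follow here has the endo shape at its transition state.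

Now the path itself. Unless something else is named, barriers are counted from the complex of the two partners and given in electronic energy, in the gas phase, at B3LYP-D3(BJ)/def2-SVP. The charges are IAO charges and the bond orders are of Wiberg's kind, in the IAO basis.

Look at C2-C5 and N3-C4 at the start of the stretch. 1% of the way along the stretch of the path in which the bonds change, the electronic energy at B3LYP-D3(BJ)/def2-SVP in the gas phase lies 4.7 kcal/mol above the complex of the two partners; C2-C5 measures 2.66 Å (bond order 0.07), N3-C4 measures 2.70 Å (0.05).

Where does the transition state for closing C2-C5 and N3-C4 lie? 36% of the stretch of the path in which the bonds change lies before the transition state. For the saddle point that joins C2 to C5 and N3 to C4, the calculation gives an 11.7 kcal/mol barrier in electronic energy above the complex of the two partners at B3LYP-D3(BJ)/def2-SVP in the gas phase. Recomputed, the same saddle point has a 15.2 kcal/mol barrier in electronic energy above the complex of the two partners at ωB97M-V/def2-TZVP//B3LYP-D3(BJ)/def2-SVP in the gas phase.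

What do C2-C5 and N3-C4 measure there? 36% of the way along the stretch of the path in which the bonds change, the electronic energy at B3LYP-D3(BJ)/def2-SVP in the gas phase lies 11.7 kcal/mol above the complex of the two partners; C2-C5 measures 2.09 Å (bond order 0.44), N3-C4 measures 2.40 Å (0.22). Is that transition state early or late? Early or late is judged here by the bond orders: on average the two forming bonds have come 33% of their way at the transition state (early under 40%, late over 60%), which makes it early; the place on the way, in per cent of the stretch, is a second measure. Which of the two new bonds has come further there? C2-C5 is further along than N3-C4 at the transition state.

Do C2-C5 and N3-C4 change together or one after the other? Along the path C2-C5 changes before N3-C4. And where does each reach the middle of its change? C2-C5 reaches half of its change at 40% of the stretch of the path in which the bonds change, and N3-C4 reaches half of its change at 63% of that stretch. The path has a single stage.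

Look at C2-C5 and N3-C4 once more, close to where the stretch ends. 99% of the way along the stretch of the path in which the bonds change, the electronic energy at B3LYP-D3(BJ)/def2-SVP in the gas phase lies 22.1 kcal/mol below the complex of the two partners; C2-C5 measures 1.54 Å (bond order 0.98), N3-C4 measures 1.61 Å (0.86). From the point at 99% of that stretch the energy has 8.8 kcal/mol yet to fall to the minimum at the product end of the path. For the whole step, the calculation gives a -30.9 kcal/mol reaction energy in electronic energy between the minima at the two ends of the path at B3LYP-D3(BJ)/def2-SVP in the gas phase.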